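Trust only the drawing for now: `OC1=CC=C[C@H]([C@H]1C(=O)c1ccc([c:9]c1OC[CH:4]=[CH2:3])C(=O)O[C@H]1[C@@H](CS(=O)(=O)CCC1)NC(=O)c1ccc(O)cc1)C(O)=O>>C(O)([C@H]1[C@H](C(=CC=C1)O)C(=O)c1c2OC[C@@H:4]([c:9]2c(cc1)C(O[C@H]1[C@H](NC(=O)c2ccc(cc2)O)CS(CCC1)(=O)=O)=O)[CH2:3])=O`. C9 is a carbon of the benzene ring with an open valence and no hydrogen. One of its ring neighbours carries the allyl ether oxygen, the other carries the ester group. The carbon beyond the ether carbon carries a ketone. C4 is the inner alkene carbon of the allyl group: it is bonded to the methylene next to that oxygen and doubly bonded to the terminal carbon C3. As drawn, C4-C9 forms, C3-C4 falls to a single bond, and the open valence stands on C3, a methylene end.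

As drawn, the step is an attack of an aryl radical on an allyl group that makes a five-membered ring.

The drawing is silent on distances and energies, and those have to be known. How far apart are C4 and C9 at the saddle, and how much has C3-C4 changed there? The double bond needs a reference: the calculation gives a C3-C4 separation of 1.32 Å at the path's reactant end. Against that reference, the optimised structures have a C4-C9 distance of 2.31 Å at the saddle point and C3-C4 measuring 1.35 Å in the transition structure. Beside these stand C4-C9 measuring 1.52 Å in the path's last minimum and C3-C4 measuring 1.49 Å in the path's last minimum.

What does this geometry cost, and where does the step end? Behind coordinates and energies stands OrbMol v2 (a neural network potential). For what comes next, numbers mean gas-phase electronic energy, measured from the minimum on the reactant side. The calculation puts the step at a 5.8 kcal/mol barrier. The balance of the step is a reaction energy of -30.8 kcal/mol between the minima at either end. The barrier rests on a single initial conformer. The potential mimics ωB97M-V with def2-TZVPD.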